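`N#Cc1cccc([C@H:9]2[CH:4]=[CH:6][CH2:1][N:3]=[N:8]2)c1>>N#Cc1cccc(/[CH:9]=[CH:4]/[CH:6]=[CH2:1])c1.[N:3]#[N:8]`

`C[C@H:9]1[CH:4]=[CH:6][CH2:1][N:3]=[N:8]1>>C/[CH:9]=[CH:4]/[CH:6]=[CH2:1].[N:3]#[N:8]`

Taken from left to right as drawn, the one reaction is a retro-Diels-Alder loss of dinitrogen from a 3,6-dihydropyridazine to a diene and so is the other.

The 3-cyanophenyl member and the methyl member share one skeleton. On the left-hand side of each stands a single molecule with a ring of four carbon atoms and two adjacent nitrogen atoms. Read round the ring, the atoms are C9, C4, C6, C1, N3 and N8, with N8 joined back to C9; C4-C6 and N3-N8 are drawn as double bonds, and C1 is a methylene carbon. On the right-hand side stand two molecules: dinitrogen, from N3 and N8, and an open-chain diene whose four chain carbons run C9, C4, C6, C1. C9-N8 and C1-N3 break. C9-C4 and C6-C1 rise to double bonds, N3-N8 rises to a triple bond, and C4-C6 drops to a single bond. No new bond joins atoms that are unconnected on the left-hand side. The one group that is changed stands on C9: a 3-cyanophenyl group in the 3-cyanophenyl member, a methyl group in the methyl member. On the left-hand side it is attached directly to C9, the ring carbon bonded to N8, so it sits on an atom whose bonds change. On the right-hand side it is still on C9, now the terminal diene carbon at the end opposite the methylene carbon C1.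

Both reaction energies are defined alike: the difference between the separate, relaxed molecules of the two sides, with the left-hand side subtracted; the level B3LYP-D3(BJ)/def2-SVP and electronic energy are common to the four reaction energies; which member has the lower, that is the more negative, reaction energy is said only for differences above 1.0 kcal/mol; the structures of reactants and products were optimised once, in the gas phase, and both media use them. In the gas phase, -37.5 kcal/mol is computed as the reaction energy of the 3-cyanophenyl member, -33.0 kcal/mol as that of the methyl member; the two differ by 4.5 kcal/mol, with the 3-cyanophenyl member the lower. The reaction energies in a conductor-like polarizable continuum model of toluene are -36.3 kcal/mol (the 3-cyanophenyl member) and -31.3 kcal/mol (the methyl member); the difference comes to 5.0 kcal/mol, and the lower value belongs to the 3-cyanophenyl member. On paper, the methyl member's reaction forwards and the 3-cyanophenyl member's backwards add up to an exchange, whose energy is the methyl member's reaction energy less the 3-cyanophenyl member's. Putting the conductor-like model of toluene in place of the gas phase shifts the 3-cyanophenyl member's reaction energy by +1.2 kcal/mol and the methyl member's by +1.7 kcal/mol; with its sign, the difference is +4.5 kcal/mol before and +5.0 kcal/mol after the change, 0.5 kcal/mol apart. For this class the count runs over 315 pairs, which draw on 253 reactions: the median sizes are 1.7 kcal/mol for the shift of a reaction energy and 0.2 kcal/mol for the change of a difference; in eight pairs out of ten the change stays at 0.4 kcal/mol or less; ranking is possible in the gas phase for 240 pairs: in the conductor-like model of toluene the ranking comes out the same in 233, opposite in none, too close to call in 7; this pair was itself counted. If the pair is a new one of this class, estimate the difference in the conductor-like model of toluene by the one in the gas phase; eight times out of ten the two lie within 0.4 kcal/mol; in 233 of the 240 ranked pairs the lower member stays the same; for a single reaction energy the median shift is 1.7 kcal/mol, two times the difference's 0.2 kcal/mol or more; the counts compare one setting with the other and give no verdict on the continuum model. The rule, applied to this pair, misses by 0.5 kcal/mol, outside the 0.4 kcal/mol allowed; the 3-cyanophenyl member stays the lower member, in the gas phase and in the conductor-like model of toluene.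

How often such an estimate holds was counted on some computed cases of the class; for further cases it may hold less often.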